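Notes to self, on a ring closure that can go two ways. Start with the drawn structures. The three-atom unit is `Fc1ccccc1[C:5]#[N+:4][S-:2]`: C5 carries a fluorophenyl ring, with the fluorine on the ring carbon next to the point of attachment. C5 is triple-bonded to N4, N4 bears the formal plus charge, and S2 at the far end bears the formal minus charge and has no substituent. The alkene is `CS[CH:8]=[CH2:9]`: C8 carries the methylthio group and one hydrogen, and C9 is a bare methylene end. So each partner has one end with a group on it and one end without: C5 against S2, C8 against C9.

The ends can be joined in two ways, and each way is named for where the substituted alkene carbon lands. In the substituted carbon at sulfur path, C5-C9 forms and S2-C8 forms: `Fc1ccccc1[C:5]#[N+:4][S-:2].CS[CH:8]=[CH2:9]>>CS[C@H:8]1[S:2][N:4]=[C:5](c2ccccc2F)[CH2:9]1`. The product is `CS[C@@H:8]1[CH2:9][C:5](c2ccccc2F)=[N:4][S:2]1`. In it C8 is bonded to S2 and still holds the methylthio group, giving one carbon with two sulfur atoms on it. In the substituted carbon at carbon path, C5-C8 forms and S2-C9 forms: `Fc1ccccc1[C:5]#[N+:4][S-:2].CS[CH:8]=[CH2:9]>>CS[C@@H:8]1[C:5](c2ccccc2F)=[N:4][S:2][CH2:9]1`. The product is `CS[C@H:8]1[CH2:9][S:2][N:4]=[C:5]1c1ccccc1F`. In it C8 is bonded to C5, the carbon with the aryl ring, and C9 is bonded to S2. Either product is a five-membered ring of one sulfur, one nitrogen and three carbons. The drawings also share the other changes: the bond between C5 and N4 is triple at the start and double in the ring, and the alkene bond between C8 and C9 drops to a single bond.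

What would one predict from these drawings alone? The forecaster reasoned that the thioether group would push electron density onto C9. It reasoned that the largest lobe of the alkene's occupied pi orbital would sit on C9 as well. It thought that the most reactive empty-orbital lobe of the dipole would be at C5. The forecaster argued that large lobe would pair with large lobe, placing C5 on C9 and S2 on C8. It judged that the other path would force C8 and its methylthio group onto C5 and the fluorophenyl ring. It also thought that the two sulfur atoms on C8 could share some stabilizing interaction. The forecaster expected that the substituted carbon at sulfur path would have the lower barrier.

Unless something else is named, an energy here is an electronic energy at ωB97M-V/def2-TZVP on geometries from B3LYP-D3(BJ)/def2-SVP in the gas phase, and a barrier is counted from the separated molecules. The blind forecast that the substituted carbon at sulfur path would have the lower barrier does not hold: the barrier in electronic energy above the separated molecules at ωB97M-V/def2-TZVP//B3LYP-D3(BJ)/def2-SVP in the gas phase on the substituted carbon at carbon path, 10.9 kcal/mol, and that on the substituted carbon at sulfur path, 10.8 kcal/mol, are about the same.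

Now the saddle points themselves. The bond orders are of Wiberg's kind, in the IAO basis, at B3LYP-D3(BJ)/def2-SVP. Take the substituted carbon at sulfur path, where C5 meets C9 and S2 meets C8. Here C5-C9 has covered 33% of the way to its product bond order at the transition state of the substituted carbon at sulfur path, and S2-C8 has covered 20% of the way to its product bond order. Over the pair, the two forming bonds have made 27% of their change in bond order on average. The same structure has a synchronicity of 0.76 at the transition state of the substituted carbon at sulfur path.

Turning to the substituted carbon at carbon path, where C5 meets C8 and S2 meets C9, C5-C8 has covered 29% of the way to its product bond order at the transition state of the substituted carbon at carbon path, and S2-C9 has covered 31% of the way to its product bond order. At the transition state of the substituted carbon at carbon path, S2-C9 and C5-C8 are about equally far along. Over that pair, the two forming bonds have made 30% of their change in bond order on average at the transition state of the substituted carbon at carbon path, and the structure has a synchronicity of 0.97 at the transition state of the substituted carbon at carbon path.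

Where do these saddle points sit on the way from reactants to product? The transition state is early in both paths.

Back to the two barriers side by side: the barrier in electronic energy above the separated molecules at ωB97M-V/def2-TZVP//B3LYP-D3(BJ)/def2-SVP in the gas phase of the substituted carbon at sulfur path and that of the substituted carbon at carbon path lie 0.1 kcal/mol apart, which counts as about the same. The substituted carbon at sulfur path and the substituted carbon at carbon path lie too close to name a winner.

Next, the two structures set against each other, one question at a time. On overall progress, the mean share of their change in bond order that the two forming bonds have made at the transition state of the substituted carbon at carbon path, 30%, and that at the transition state of the substituted carbon at sulfur path, 27%, are about the same. On the balance between the forming bonds, the synchronicity at the transition state of the substituted carbon at sulfur path, 0.76, is smaller than that at the transition state of the substituted carbon at carbon path, 0.97.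

How do the two products compare in energy? The reaction energy in electronic energy between the separate, relaxed molecules of the two sides at ωB97M-V/def2-TZVP//B3LYP-D3(BJ)/def2-SVP in the gas phase on the substituted carbon at carbon path, -51.3 kcal/mol, and that on the substituted carbon at sulfur path, -52.2 kcal/mol, are about the same.

One more pair of numbers belongs in these notes, from the method behind the geometries. The barrier in electronic energy above the separated molecules at B3LYP-D3(BJ)/def2-SVP in the gas phase on the substituted carbon at carbon path, 6.1 kcal/mol, is higher than that on the substituted carbon at sulfur path, 4.5 kcal/mol.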